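`O=[C:7]1[O:2][CH2:3][C@H:1]1c1ccccn1>>O=[C:7]=[CH:1]c1ccccn1.[O:2]=[CH2:3]`

`CC(C)(C)[C@@H:1]1[CH2:3][O:2][C:7]1=O>>CC(C)(C)[CH:1]=[C:7]=O.[CH2:3]=[O:2]`

The two reactions shown share their class: either one, taken from left to right as drawn, is a [2+2] cycloreversion of a beta-lactone to a ketene and a carbonyl compound.

Both reactions start from the same four-membered ring: C1, C3, O2 and C7, with C7 as the carbonyl carbon. That ring, with one group on C1, is all that stands on the left-hand side of each reaction. On the right-hand side stand two separate molecules: a ketene built on C1 and C7, and formaldehyde, made of C3 and O2. Two ring bonds are gone on the right, C1-C3 and O2-C7. C1-C7 rises to a double bond in the ketene. C3-O2 rises to a double bond in formaldehyde. The one thing that differs between the two reactions is the group on C1. In the 2-pyridyl member it is a pyridine ring, joined to C1 through the ring carbon next to the nitrogen. In the tert-butyl member it is a carbon bearing three methyl groups. C1 is an atom whose bonds change, so on the left the group sits directly on a reacting ring atom, and on the right it sits directly on C1 of the ketene. Formaldehyde carries neither group.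

Two reaction energies within 1.0 kcal/mol of each other are too close to call; otherwise the more negative one is named as the lower; one definition serves both members: right-hand side less left-hand side, taken between the separate, relaxed molecules of the two sides; what is compared throughout is the electronic reaction energy at B3LYP-D3(BJ)/def2-SVP; the four numbers rest on the structures optimised in the gas phase.

The 2-pyridyl member has a reaction energy of 32.2 kcal/mol in the gas phase, the tert-butyl member one of 38.4 kcal/mol: the 2-pyridyl member is lower in reaction energy by 6.2 kcal/mol.

In a conductor-like polarizable continuum model of toluene the reaction energy of the 2-pyridyl member is 32.1 kcal/mol and that of the tert-butyl member 38.8 kcal/mol: the 2-pyridyl member is lower in reaction energy by 6.7 kcal/mol.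

The difference, the tert-butyl member's reaction energy less the 2-pyridyl member's, is itself a reaction energy: that of a formal exchange, the tert-butyl member's reaction run forwards and the 2-pyridyl member's run backwards.

The step from the gas phase to the conductor-like model of toluene changes the reaction energy of the 2-pyridyl member by -0.1 kcal/mol and that of the tert-butyl member by +0.4 kcal/mol; the difference reads +6.2 kcal/mol in the gas phase and +6.7 kcal/mol in the conductor-like model of toluene and so changes by 0.5 kcal/mol.

For this class the count runs over 170 pairs, which draw on 138 reactions: a pair's difference changes by a median of 0.2 kcal/mol, against 0.2 kcal/mol for a reaction energy alone, both as sizes; in eight pairs out of ten the change is 0.5 kcal/mol or less; a lower member can be named in the gas phase in 136 pairs: in the conductor-like model of toluene the same member is lower in 135, the other in none, and the call is too close in 1; this pair is part of that count.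

In the case of one more pair from this class, carry the difference in the gas phase over unchanged; eight times out of ten the difference in the conductor-like model of toluene lies within 0.5 kcal/mol of that; in 135 of the 136 ranked pairs the lower member stays the same; in this class one reaction energy alone shifts no more than a difference changes: 0.2 kcal/mol against 0.2 kcal/mol in the median; the counts compare one setting with the other and give no verdict on the continuum model.

In this pair the difference changes by 0.5 kcal/mol, within the rule's 0.5 kcal/mol; the 2-pyridyl member stays the lower member, in the gas phase and in the conductor-like model of toluene.

How often such an estimate holds was counted on some computed cases of the class; for further cases it may hold less often.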